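Read as drawn, the alkene `C1C[CH:5]=[C:2](C2OCCO2)C1` has its ring double bond between C5 and C2. C5 carries one hydrogen and is joined to a ring methylene. C2 carries no hydrogen; it is joined to a ring methylene and bears the cyclic acetal. The acetal is drawn as a five-membered ring with two oxygens, attached through the carbon between those oxygens. The partner `[CH:7]#[N+:3][CH2-:9]` is a chain of three heavy atoms. C7 carries one hydrogen and a triple bond to N3, N3 carries the positive formal charge, and C9 is a methylene end with the negative formal charge.

Each end of the chain can meet each alkene carbon, so two products can be drawn. Path 1 is `[CH:7]#[N+:3][CH2-:9].C1C[CH:5]=[C:2](C2OCCO2)C1>>C1C[C@@H:5]2[CH:7]=[N:3][CH2:9][C@:2]2(C2OCCO2)C1`, in which C7-C5 forms and C9-C2 forms. Path 2 is `[CH:7]#[N+:3][CH2-:9].C1C[CH:5]=[C:2](C2OCCO2)C1>>C1C[C@@H:5]2[CH2:9][N:3]=[CH:7][C@:2]2(C2OCCO2)C1`, in which C7-C2 forms and C9-C5 forms. In both paths C5-C2 drops to a single bond and C7-N3 drops from a triple to a double bond. Each product is drawn with a new five-membered ring fused to the old carbocycle. The two products, `[CH:7]1=[N:3][CH2:9][C@:2]2(C3OCCO3)CCC[C@H:5]12` and `[CH:7]1=[N:3][CH2:9][C@H:5]2CCC[C@@:2]12C1OCCO1`, differ in the neighbour of the carbon that bears the acetal: C9 on path 1, C7 on path 2.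

The forecaster reasoned that C9 would be the strongly nucleophilic end of the dipole, probably mistakenly, since in a nitrile ylide like this one the nucleophilic end is usually the nitrile carbon, C7. It reasoned that the empty orbital of the alkene should have its larger coefficient on C5, the less substituted carbon. The forecaster thought that path 2 would match C9 to C5. The forecaster pictured C7 as slim and nearly linear, and it thought that this end would suit the approach to C2. The forecaster argued that path 1 would force C9 onto C2 next to the acetal, and that its transition state should be less well stabilized by orbital interaction. The forecaster expected that path 2 would have the lower barrier.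

The setting, unless another is named: electronic energy, ωB97M-V/def2-TZVP//B3LYP-D3(BJ)/def2-SVP, the gas phase, with a barrier measured from the separated molecules. On the two barriers, the blind forecast that path 2 would have the lower barrier does not hold: the barrier in electronic energy above the separated molecules at ωB97M-V/def2-TZVP//B3LYP-D3(BJ)/def2-SVP in the gas phase on path 2, 7.4 kcal/mol, and that on path 1, 7.3 kcal/mol, are about the same.

The next question is what the two saddle points look like. The charges are IAO charges and the bond orders are of Wiberg's kind, in the IAO basis, at B3LYP-D3(BJ)/def2-SVP. Where C7 meets C5 and C9 meets C2, C9-C2 at the transition state of path 1, 2.50 Å, is longer than C7-C5, 2.39 Å. C7-C5 and C9-C2 are about equally far along at the transition state of path 1. Where C7 meets C2 and C9 meets C5, C9-C5 at the transition state of path 2, 2.53 Å, is longer than C7-C2, 2.42 Å. At the transition state of path 2, C9-C5 and C7-C2 are about equally far along. As for the position of these saddle points along the reaction, the transition state is early in both paths.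

With both structures described, the comparison returns to the energies. The barrier in electronic energy above the separated molecules at ωB97M-V/def2-TZVP//B3LYP-D3(BJ)/def2-SVP in the gas phase of path 1 and that of path 2 lie 0.1 kcal/mol apart, which counts as about the same. On that gap, path 1 and path 2 lie too close to name a winner.

The charges are the next thing to read. The two paths are about the same in the charge on C7 and the charge on C9, all at the transition state. The alkene carbons remain. With C7 bonding to C5, the calculation places a charge of -0.13 e on C5 at the transition state of path 1 and a charge of -0.06 e on C2. With C7 bonding to C2, the optimised structure has a charge of -0.17 e on C5 at the transition state of path 2 and a charge of -0.01 e on C2.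

The products come next. The reaction energy in electronic energy between the separate, relaxed molecules of the two sides at ωB97M-V/def2-TZVP//B3LYP-D3(BJ)/def2-SVP in the gas phase on path 1, -79.8 kcal/mol, is lower than that on path 2, -78.6 kcal/mol. A second pair of barrier values remains to be set side by side. The barrier in electronic energy above the separated molecules at B3LYP-D3(BJ)/def2-SVP in the gas phase on path 2, 4.2 kcal/mol, and that on path 1, 3.9 kcal/mol, are about the same.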